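What is the barrier of the step `C[C:5](C)(C)[O:4][C@H:2](C)[NH:7]N>>C[C:5](C)(C)[NH:7]N.C[CH:2]=[O:4]` in two kinds of calculation, how does it stand among the steps of its class, and what is to be allowed for on a next step? As drawn, C2 carries a methyl group and a hydrogen beside O4 and N7, O4 links C2 to C5, a carbon with three methyl groups, and N7 carries a hydrogen and a terminal amino group. Sorted by what happens to the bonds, this step stands with steps that start from one molecule, from two public data sets, recomputed alike, in which likewise a carbon-nitrogen bond forms, a carbon-nitrogen bond breaks, a carbon-oxygen bond breaks and a carbon-oxygen single bond becomes a double bond. In the steps of one class the same bonds change and the same ones share an atom; the members have at most 10 non-hydrogen atoms. The reactant `C[C@H:2]([NH:7]N)[O:4][C:5](C)(C)C` is one acyclic molecule, a tert-butyl ether and a hydrazine at once, with C2 as its one stereocentre. C2-N7 breaks and C5-O4 breaks, which frees C5 from oxygen and C2 from nitrogen. C5-N7 forms, and C2-O4 rises to a double bond. At the saddle point, C2, O4, C5 and N7 form a ring of four atoms. The new bond in `C[C:5](C)(C)[NH:7]N`, tert-butylhydrazine, joins C5 to N7, which now bears a hydrogen and the amino group beside it; the new double bond in `C[CH:2]=[O:4]`, acetaldehyde, leaves C2 with a methyl group and a hydrogen. Gas phase, electronic energies, barriers from the minimum at the reactant end of the path; the geometries come from B3LYP-D3(BJ)/def2-SVP. This step's barrier reads 72.6 kcal/mol at M06-2X/def2-TZVP and 69.6 kcal/mol at ωB97M-V/def2-TZVP, a move by -3.0 kcal/mol. That move has a median of -2.5 kcal/mol in its class (128 steps computed alike) and runs from -3.8 kcal/mol to -1.5 kcal/mol in eight of ten: this step lies inside that span. Take the barrier at M06-2X/def2-TZVP of a next step computed alike and add the median of its class; the barrier at ωB97M-V/def2-TZVP should lie within 1.3 kcal/mol of that: it held in eight of ten or more of these steps. With nothing added this step's barriers at M06-2X/def2-TZVP and at ωB97M-V/def2-TZVP lie 3.0 kcal/mol apart; adding the median gives 70.1 kcal/mol and leaves 0.5 kcal/mol: within the allowance. This step is one of the 128 steps counted.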